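Which bonds have to be made and broken, named by their atom labels, in the step `C[C:7]#[N+:5][N-:9]c1ccc(C#N)cc1.C1C[C:8](=[O:2])C1>>C[C:7]1=[N:5][N:9](c2ccc(C#N)cc2)[C:8]2(CCC2)[O:2]1`, and what stands at those atoms on each side?

The step drawn here, read from left to right, is a 1,3-dipolar cycloaddition of a nitrile imine to a carbonyl group.

Two bonds form, C7-O2 and N9-C8, and each joins one reactant to the other. No link between two atoms is lost outright. O2-C8 drops to a single bond, and C7-N5, a triple bond on the left, is a double bond on the right.

The left side holds two molecules. The nitrile imine is an open chain of C7, N5 and N9, with a formal positive charge on N5 and a formal negative charge on N9. C7 carries a methyl group. N9 carries a phenyl ring, and that ring bears a cyano group para to the ring carbon bonded to N9. The second molecule is cyclobutanone, a four-membered carbocycle of C8 and three methylene carbons, with the carbonyl oxygen O2 on C8.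

The right side is one molecule with no formal charges. Its five-membered ring runs C7, N5, N9, C8, O2 and back to C7. C8 is a spiro centre: it belongs to this ring and to the four-membered carbocycle. C7 carries both O2 and the methyl group, and N9 carries both C8 and the aryl ring.

One set of geometries, optimised at B3LYP-D3(BJ)/def2-SVP, serves both levels; electronic energies in the gas phase are used throughout; each reaction energy is taken between the separate, relaxed molecules of the two sides.

At B3LYP-D3(BJ)/def2-SVP this step's reaction energy is -51.2 kcal/mol; at B3LYP-D3(BJ)/def2-TZVP it is -44.1 kcal/mol; that is a shift of +7.1 kcal/mol.

Over 80 counted steps of this class, the same change of level shifts the reaction energy by +6.3 kcal/mol in the median, by +5.3 kcal/mol to +7.9 kcal/mol in eight of ten; this step is not among those counted; it lies inside that span.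

For a further step in this class, add 6.3 kcal/mol to the value at B3LYP-D3(BJ)/def2-SVP, and the result estimates that step's reaction energy at B3LYP-D3(BJ)/def2-TZVP, give or take 1.6 kcal/mol, that span's farthest reach from its median; the margin is on the shift between the two levels alone, not on how accurate either level is.

On this step: -51.2 kcal/mol plus 6.3 kcal/mol gives -44.9 kcal/mol; the value computed at B3LYP-D3(BJ)/def2-TZVP is -44.1 kcal/mol; the difference, 0.8 kcal/mol, is inside the margin; the rule aside, 7.1 kcal/mol separates the value at B3LYP-D3(BJ)/def2-SVP from the value at B3LYP-D3(BJ)/def2-TZVP. For steps of this kind the more reliable ωB97M-V/def2-TZVP puts the reaction energy about 13 kcal/mol lower than B3LYP-D3(BJ)/def2-TZVP does, which would make it about -57 kcal/mol for this step.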